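Which groups sit on and next to the reacting atoms of `C[C:9](=[O:1])[C:4]([N+](=O)[O-])=[C:5](C)[CH3:3]`? C4 carries a nitro group and an acetyl group, whose carbonyl carbon is C9 and whose oxygen is O1. A double bond joins C4 to C5, and C5 bears two methyl groups. One of these methyl groups is C3, and H3 is one of its three hydrogens.

What does the step look like as drawn? It is `C[C:9](=[O:1])[C:4]([N+](=O)[O-])=[C:5](C)[CH3:3]>>C/[C:9]([OH:1])=[C:4](\[N+](=O)[O-])[C:5](C)=[CH2:3]`.

As drawn, from left to right, this step is a [1,5] sigmatropic shift of hydrogen from a methyl group, cis to the carbonyl group, to the oxygen of an enone or enal, giving a dienol.

Which bonds to hydrogen change? The H3-C3 bond breaks. The H3-O1 bond forms. The two ends of this change are linked through the chain C3, C5, C4, C9, O1, a run of five atoms.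

What becomes of the bonds along that chain? C3-C5 rises to a double bond, and so does C4-C9. C5-C4 drops to a single bond, and so does C9-O1.

What is new in the product `C/[C:9]([OH:1])=[C:4](\[N+](=O)[O-])[C:5](C)=[CH2:3]`? O1 now bears the former H3 as a hydroxyl group on C9, and C3 now bears two hydrogens as a methylene end on C5.

The class here is one where one molecule passes through the saddle point; the barriers stand above the reactant at its lowest located minimum, and B3LYP-D3(BJ)/def2-SVP supplied energies, geometries and harmonic frequencies, for an ideal gas at 298.15 K and 1 atm. Three terms lead from the electronic barrier to the free energy of activation: zero-point energy, thermal enthalpy, and minus the temperature times the entropy, each as a change. This step's barrier goes from 24.2 kcal/mol in electronic energy to 23.2 kcal/mol in free energy: by -1.0 kcal/mol. Four in five corrections among 225 counted steps of this class fall between -2.0 kcal/mol and -1.2 kcal/mol; the median is -1.6 kcal/mol; the step told here lies over that range. Taking 1.6 kcal/mol off the electronic barrier of each of these steps gave the one in free energy to within 0.4 kcal/mol in at least four cases in five: the margin to keep. What the median correction gives here, 22.6 kcal/mol, misses the computed 23.2 kcal/mol by 0.6 kcal/mol: outside the margin.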